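Student: In `C[C@:8]1(C(F)(F)F)[CH2:2][C:9](=O)[CH2:5]1>>C[C:8](C(F)(F)F)=[CH2:5].O=[C:9]=[CH2:2]`, which bonds have to be made and broken, and what is each molecule on the two sides?

Tutor: Two bonds have to break, C2-C8 and C5-C9. Two others, C2-C9 and C8-C5, each rise to a double bond, and these two double bonds are what is new on the product side. As drawn, from left to right, this step is a [2+2] cycloreversion of a cyclobutanone to a ketene and an alkene.

Take the reactant on the left. Its four-membered ring runs through C8, C2, C9 and C5, all carbons. C9 is the carbonyl carbon of the ketone, and C2 and C5 are methylene carbons. C8 carries a methyl group and a trifluoromethyl group. The two breaking bonds share no atom, and each joins a methylene carbon to a ring carbon that bears no hydrogen.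

Now the right side, where two molecules stand. The ketene holds C2 and C9: C2 is its methylene end, C9 its carbonyl carbon, and it carries neither of the substituents of C8. The alkene holds C8 and C5: C5 is its methylene end, and C8 is the alkene carbon that bears the methyl group and the trifluoromethyl group.

Both reaction energies are differences between the separate, relaxed molecules of the two sides, product side less reactant side; geometries, harmonic frequencies and energies are all computed at B3LYP-D3(BJ)/def2-SVP in the gas phase; in this class one molecule becomes two. The correction of this step is -4.5 kcal/mol: its reaction energy is 28.6 kcal/mol in electronic energy and 24.1 kcal/mol with zero-point energy. The correction is a change in zero-point energy, the energy that every vibration keeps even at absolute zero: two molecules made from one have fewer vibrations together than the one had. For the 8,144 computed steps of whatever class in which one molecule becomes two, the largest with 24 non-hydrogen atoms, the correction has a median of -3.8 kcal/mol, and four in five lie between -5.0 kcal/mol and -2.4 kcal/mol; a step of an unknown class can go by this: take 3.8 kcal/mol off its electronic reaction energy, give or take 1.4 kcal/mol. Among 53 counted steps of this class the median correction is -4.6 kcal/mol; -5.0 kcal/mol to -4.4 kcal/mol holds four in five; the step told here stands inside that range. Knowing the class sharpens the estimate: take 4.6 kcal/mol off the electronic reaction energy of a further step to reach the one with zero-point energy, margin 0.4 kcal/mol, that range's farthest reach from its median; the margins told here describe the correction's spread, not the reaction energy's accuracy. Here the rule by the count of molecules yields 24.8 kcal/mol and the calculation 24.1 kcal/mol: a gap of 0.7 kcal/mol, inside that rule's margin of 1.4 kcal/mol. The class's rule on this step: 28.6 kcal/mol less 4.6 kcal/mol gives 24.0 kcal/mol, 0.1 kcal/mol from the computed 24.1 kcal/mol, inside the class's margin of 0.4 kcal/mol; of the two the class's rule lands nearer.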